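`O=c1o[cH:6][c:7](C(F)(F)F)[cH:5][cH:3]1.C[C:8]#[C:1]C=O`

C3-C1 and C6-C8 are the bonds that have to be made in `O=c1o[cH:6][c:7](C(F)(F)F)[cH:5][cH:3]1.C[C:8]#[C:1]C=O>>C[C:8]1=[C:1](C=O)[C@H:3]2C(=O)O[C@@H:6]1[C:7](C(F)(F)F)=[CH:5]2`.

The step drawn here, read from left to right, is a Diels-Alder reaction of a 2-pyrone with an alkyne.

What are the two molecules on the left? `O=c1[cH:3][cH:5][c:7](C(F)(F)F)[cH:6]o1` is a six-membered ring of five carbons and one oxygen. The ring oxygen stands between C6 and an unlabelled carbonyl carbon, and that carbonyl carbon is bonded to C3. C3, C5 and C6 each carry one hydrogen, and C7 carries the trifluoromethyl group. The partner `C[C:8]#[C:1]C=O` is an alkyne with a methyl group on C8 and an aldehyde group on C1.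

Which atoms pair up? C3-C1 forms between the ring carbon next to the carbonyl carbon and the alkyne carbon that bears the aldehyde group. C6-C8 forms between the ring carbon next to the ring oxygen and the alkyne carbon that bears the methyl group.

What is gone on the product side? No bond breaks as drawn. C1-C8, triple in the alkyne, is a double bond in the product. C3-C5 drops to a single bond, C7-C6 drops to a single bond, and C5-C7 rises to a double bond.

What is the product? `C[C:8]1=[C:1](C=O)[C@@H:3]2[CH:5]=[C:7](C(F)(F)F)[C@H:6]1OC2=O` is one bicyclic molecule with C3 and C6 as its bridgeheads. Three bridges of two atoms link them: C1 and C8, C5 and C7, and the carbonyl carbon with the ring oxygen. C3 and C6 are drawn with a defined configuration, and each bears one hydrogen.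

The two levels differ in how the energy is computed, not in the structures: the geometries are those of B3LYP-D3(BJ)/def2-SVP; reaction energies are differences between the separate, relaxed molecules of the two sides; the comparison is of electronic energies in the gas phase. For this step the calculation gives a reaction energy of -36.5 kcal/mol at M06-2X/def2-TZVP and of -41.9 kcal/mol at ωB97M-V/def2-TZVP; that is a shift of -5.4 kcal/mol. For this class (389 counted steps), the median shift is -4.9 kcal/mol, with eight of ten between -5.9 kcal/mol and -4.3 kcal/mol; among those counted, this step lies inside that span. For a further step of this class, its reaction energy at M06-2X/def2-TZVP less 4.9 kcal/mol stands for the one at ωB97M-V/def2-TZVP, give or take 1.0 kcal/mol (how far that span reaches from its median); what the margin covers is the shift's spread among the counted steps, not the error of either level. Worked on this step, -36.5 kcal/mol less 4.9 kcal/mol makes -41.4 kcal/mol; the value computed at ωB97M-V/def2-TZVP is -41.9 kcal/mol; the difference, 0.5 kcal/mol, is inside the margin.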